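In `C[C:4]([CH:1]=[CH2:3])=[CH2:6].[CH2:5]=[S:9]>>C[C:4]1=[CH:1][CH2:3][CH2:5][S:9][CH2:6]1`, you have two bonds to make, C3-C5 and C6-S9, and no pair of atoms comes apart. The step drawn here, read from left to right, is a hetero-Diels-Alder reaction of a diene with a thiocarbonyl compound. What are the two molecules on the left? The diene `[CH2:3]=[CH:1][C:4](=[CH2:6])C` is a chain of four carbons, C3, C1, C4 and C6, with double bonds at C3-C1 and C4-C6. Its methyl group stands on C4. The thiocarbonyl compound `[CH2:5]=[S:9]` has a double bond at C5-S9, and C5 carries two hydrogens. And on the right? The single molecule `C[C:4]1=[CH:1][CH2:3][CH2:5][S:9][CH2:6]1` is a six-membered ring holding one sulfur atom and one carbon-carbon double bond. What becomes of the old double bonds? C3-C1, C4-C6 and C5-S9 each drop to a single bond, and C1-C4 rises to a double bond. Which end of the diene takes which atom? Read it off the labels: S9 ends up on C6, the methylene end next to the methyl-bearing C4, and C5 ends up on C3, the methylene end next to C1, which carries one hydrogen. Everything here is at B3LYP-D3(BJ)/def2-SVP in the gas phase, the geometries and harmonic frequencies too; the class is one in which two molecules become one; the two reaction energies told here are taken between the separate, relaxed molecules of the two sides, as the product side's energy less the reactant side's. The correction of this step is +5.2 kcal/mol: its reaction energy is -46.8 kcal/mol in electronic energy and -41.6 kcal/mol with zero-point energy. Every vibration keeps some energy even at absolute zero, its zero-point energy, and the correction is the change of that energy; one molecule made from two has more vibrations than the two had together. Leaving the class aside and counting all 30,156 computed steps in which two molecules become one, none larger than 28 non-hydrogen atoms, the median correction is +4.5 kcal/mol, four in five from +3.4 kcal/mol to +5.6 kcal/mol; a step of an unknown class can go by the rule by the count of molecules: add 4.5 kcal/mol to its electronic reaction energy, with a margin of 1.1 kcal/mol. That count is mostly of cycloadditions, though, and a whole class of any kind can lie outside its margin. +3.9 kcal/mol is the median correction of 160 counted steps of this one class; four in five of them lie from +3.1 kcal/mol to +4.7 kcal/mol; this step's own correction lies over that range. The reaction energy with zero-point energy of a further step of this class is estimated as its electronic reaction energy plus 3.9 kcal/mol, the margin being 0.8 kcal/mol, that range's farthest reach from its median, which covers at least four in five of the counted steps; what the margin covers is the correction's spread, not the error of a reaction energy. The rule by the count of molecules, worked on this step, gives -42.3 kcal/mol where the calculation has -41.6 kcal/mol: 0.7 kcal/mol apart, inside that rule's margin of 1.1 kcal/mol. The class's rule, worked likewise: -46.8 kcal/mol plus 3.9 kcal/mol gives -42.9 kcal/mol, and that lies 1.3 kcal/mol from the computed -41.6 kcal/mol, outside the class's margin of 0.8 kcal/mol; here the rule by the count of molecules comes nearer.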